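Look at the two molecules before you think about any energy. The first is `Br[c:9]1[cH:4][cH:1][cH:7]o1`, a five-membered ring with one oxygen. The oxygen is joined to C9 and to C7. C9 carries the bromine, while C7 carries only a hydrogen, as do C1 and C4. The second molecule is `[CH2:3]=[C:2](C#N)C#N`. Its C2 bears both cyano groups, and its C3 is a plain methylene end.

Which bonds must change? C9-C2 forms and C7-C3 forms. C4-C1 rises to a double bond. C9-C4, C1-C7 and C2-C3 each drop to a single bond. At the transition state the reacting atoms form a ring of six atoms. The product is `N#C[C:2]1(C#N)[CH2:3][C@H:7]2[CH:1]=[CH:4][C@:9]1(Br)O2`, in which the oxygen bridges C9 and C7.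

What would you say about the energies with only these drawings in front of you? A forecaster who saw no number tried exactly that. The forecaster reasoned that the five-membered ring gives up its special stabilisation on reacting. It expected this loss to push the barrier up and to limit the energy released. The forecaster thought that the two cyano groups would pull the barrier down again. It also expected contacts between the cyano groups and the ring to help the transition state. The bromine at the new bridgehead should, in the forecaster's view, take a little away from the energy released. The forecaster weighed two new sigma bonds against two pi bonds given up, and it expected the bicyclic frame to cost something as well.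

Now you need a convention, and here it is: barriers are counted from the separated molecules; unless something else is named they are given in electronic energy, in the gas phase, at ωB97M-V/def2-TZVP//B3LYP-D3(BJ)/def2-SVP. For the climb to the saddle point, the calculation finds a barrier of 12.4 kcal/mol in electronic energy above the separated molecules at ωB97M-V/def2-TZVP//B3LYP-D3(BJ)/def2-SVP in the gas phase. On that height, the blind forecast of 13.0 kcal/mol for the barrier in electronic energy above the separated molecules at ωB97M-V/def2-TZVP//B3LYP-D3(BJ)/def2-SVP in the gas phase lies 0.6 kcal/mol over the calculated value and counts as a hit. The blind forecast of -16.0 kcal/mol for the reaction energy in electronic energy between the separate, relaxed molecules of the two sides at ωB97M-V/def2-TZVP//B3LYP-D3(BJ)/def2-SVP in the gas phase lies 2.0 kcal/mol under the calculated value and counts as a hit.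

How does the same saddle point look at other levels? Keep the geometries fixed: with the saddle point and the minima on both sides kept as optimised at B3LYP-D3(BJ)/def2-SVP, the barrier in electronic energy above the separated molecules in the gas phase comes to 6.4 kcal/mol at B3LYP-D3(BJ)/def2-SVP, 15.3 kcal/mol at B3LYP/6-31G(d), 5.6 kcal/mol at B3LYP-D3(BJ)/6-31G(d), 12.7 kcal/mol at ωB97X-D/def2-TZVP and 12.4 kcal/mol at ωB97M-V/def2-TZVP. You can also read each as a shift. Set against B3LYP-D3(BJ)/def2-SVP, B3LYP/6-31G(d)//B3LYP-D3(BJ)/def2-SVP raises the barrier, counted from the separated molecules, by 8.9 kcal/mol, both in electronic energy in the gas phase. Set against B3LYP-D3(BJ)/def2-SVP, B3LYP-D3(BJ)/6-31G(d)//B3LYP-D3(BJ)/def2-SVP moves the barrier, counted from the separated molecules, by 0.7 kcal/mol, which counts as about the same, both in electronic energy in the gas phase. Set against B3LYP-D3(BJ)/def2-SVP, ωB97X-D/def2-TZVP//B3LYP-D3(BJ)/def2-SVP raises the barrier, counted from the separated molecules, by 6.3 kcal/mol, both in electronic energy in the gas phase.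

And what does a surrounding medium do? For toluene, going from the gas phase to a conductor-like polarizable continuum model of toluene at B3LYP-D3(BJ)/def2-SVP, in electronic energy, lowers the barrier, counted from the separated molecules, by 1.9 kcal/mol. With the other model of that solvent, going from the gas phase to the SMD (solvation model based on density) continuum model of toluene at B3LYP-D3(BJ)/def2-SVP, in electronic energy, lowers the barrier, counted from the separated molecules, by 1.6 kcal/mol. Turning to acetonitrile, going from the gas phase to a conductor-like polarizable continuum model of acetonitrile at B3LYP-D3(BJ)/def2-SVP, in electronic energy, lowers the barrier, counted from the separated molecules, by 3.7 kcal/mol. Finally, going from the gas phase to the SMD (solvation model based on density) continuum model of acetonitrile at B3LYP-D3(BJ)/def2-SVP, in electronic energy, lowers the barrier, counted from the separated molecules, by 4.1 kcal/mol.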